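Begin with what stays the same on both sides of the step: you keep every atom and every bond, and the end is drawn exactly as the start is drawn. This is the molecule: `[cH:10]1[c:5]([n:2]2[n:7]c(ncc2c1)Nc1c(cc(C2CCN(CC(=O)N)CC2)cc1)OC)-[c:8]1[cH:6]cnc[c:3]1[O:1]C`.

No bond forms or breaks: this is the passage of two joined aromatic rings through one plane.

Find the moving part first. It is the bond C8-C5, which joins a pyridine ring to the five-membered ring of a fused bicycle. The pyridine ring swings about this bond, passes the saddle point and comes out on the far side. The rest of the molecule, the methoxyphenyl ring and the piperidine ring with its amide arm, stays outside the motion you follow here. What sits beside the moving bond? Next to the axis, C3 bears a methoxy group, C6 bears a hydrogen, N2 belongs to a fused ring and C10 bears a hydrogen. In the flat form C3 lines up with C10, and C6 with N2.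

The neural network potential OrbMol v2 produced the energies and structures.

The forecaster had only the drawing and the motion to go on. It reasoned that the methoxy oxygen would lie beside H10 with its methyl turned away toward the neighbouring pyridine hydrogen, presenting only lone pairs to H10 in a mild and perhaps mildly attractive contact. On the other edge, H6 would face N2 and reach toward the lone pair of N7, again a weak attraction and no clash. The splayed exterior angles of a five-membered ring seemed to loosen both contacts compared with a biphenyl, and the electron-rich pyrrole-like ring donating into the electron-poor pyridine seemed to reward a flat shape. Some crowding at H10 and at H6 was still thought enough to hold the minimum moderately twisted. The forecaster therefore pictured a shallow double well, with a barrier so low that the ring would rock almost freely through this passage, far more easily than through the alternative with the oxygen facing N7.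

Now turn to the calculation.

Barriers count from the starting minimum, in gas-phase electronic energy.

The passage asks for a climb of 1.5 kcal/mol to the saddle point.

The path started from a single initial conformer.

The end lies at 0.0 kcal/mol against the start, which counts as level.

A second flat form, C3 beside N2, was left out.

What happens to the shape along the way? The angle between the two ring planes goes from about 35° at the start to 0° in the transition structure and to about 35° at the end. The torsion C3-C8-C5-N2 is 180° at the saddle point.

What do the two edges of the axis meet? Where C3 passes C10, the nearest approach is O1···H10 at 2.16 Å. At the transition state, where C6 meets N2, H6···N7 is down to 2.14 Å.

And the frame around the axis? C8-C5 keeps the value 1.47 Å from start to end, and the angle C8-C5-C10 is 130° at all three points.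

The potential was built to copy ωB97M-V with def2-TZVPD.

How did the forecast fare? For the barrier the guess came to 0.8 kcal/mol, 0.7 kcal/mol too low. The guess of 31° for the twist at the start was about 4° too narrow.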